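Two bonds have to be made in `C/[CH:3]=[N+:6](/C)[O-:4].CCC/[CH:9]=[CH:8]/C>>CCC[C@@H:9]1[O:4][N:6](C)[C@@H:3](C)[C@H:8]1C`: C3-C8 and O4-C9. Along the way C3-N6 drops to a single bond, and so does C8-C9. In the starting nitrone, C3 carries a methyl group, N6 carries a methyl group and the formal positive charge, and O4 carries the formal negative charge. In the alkene, C8 carries a methyl group and C9 a propyl chain. The drawn product is a five-membered ring of C9, O4, N6, C3 and C8.

The step drawn here, read from left to right, is a 1,3-dipolar cycloaddition of a nitrone to an alkene.

At the saddle point the reacting atoms form a ring of five atoms, and its shape is exo. That saddle point and the minima on both sides were optimised at B3LYP-D3(BJ)/def2-SVP; each other level in this comparison is a single point on those geometries. Anyone who wants to quote one barrier for this step has to ask two things. How far does the number shift from one level to another? And what is the barrier at each of them?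

Here the level is B3LYP-D3(BJ)/def2-SVP in the gas phase, energies are told in electronic energy and a barrier is measured from the separated molecules, save where something else is named.

The first check is a level with the same functional and another basis set: from B3LYP-D3(BJ)/def2-SVP to B3LYP-D3(BJ)/6-31G(d)//B3LYP-D3(BJ)/def2-SVP the barrier, counted from the separated molecules, moves by 0.2 kcal/mol: the two values count as about the same; both barriers are in electronic energy in the gas phase. Then comes the first of a pair of levels that differ in basis set alone: from B3LYP-D3(BJ)/def2-SVP to M06-2X/6-31G(d)//B3LYP-D3(BJ)/def2-SVP the barrier, counted from the separated molecules, rises by 1.5 kcal/mol; both barriers are in electronic energy in the gas phase. Its partner is next: from B3LYP-D3(BJ)/def2-SVP to M06-2X/6-311+G(d,p)//B3LYP-D3(BJ)/def2-SVP the barrier, counted from the separated molecules, rises by 4.8 kcal/mol; both barriers are in electronic energy in the gas phase. Last comes a level with a third functional: from B3LYP-D3(BJ)/def2-SVP to ωB97X-D/6-311+G(d,p)//B3LYP-D3(BJ)/def2-SVP the barrier, counted from the separated molecules, rises by 5.9 kcal/mol; both barriers are in electronic energy in the gas phase.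

Now the barriers themselves, in the same order. The optimised structures start the series with a barrier of 13.7 kcal/mol in electronic energy above the separated molecules at B3LYP-D3(BJ)/def2-SVP in the gas phase. The first single point gives a barrier of 13.5 kcal/mol in electronic energy above the separated molecules at B3LYP-D3(BJ)/6-31G(d)//B3LYP-D3(BJ)/def2-SVP in the gas phase. The pair then opens with a barrier of 15.2 kcal/mol in electronic energy above the separated molecules at M06-2X/6-31G(d)//B3LYP-D3(BJ)/def2-SVP in the gas phase. Its partner has a barrier of 18.5 kcal/mol in electronic energy above the separated molecules at M06-2X/6-311+G(d,p)//B3LYP-D3(BJ)/def2-SVP in the gas phase. The series closes with a barrier of 19.6 kcal/mol in electronic energy above the separated molecules at ωB97X-D/6-311+G(d,p)//B3LYP-D3(BJ)/def2-SVP in the gas phase.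

What about the two ends of the step, nitrone and alkene on one side and the ring on the other? The calculation arrives at a reaction energy that comes to -27.8 kcal/mol in electronic energy between the separate, relaxed molecules of the two sides at B3LYP-D3(BJ)/def2-SVP in the gas phase. The first single point has a reaction energy that comes to -29.2 kcal/mol in electronic energy between the separate, relaxed molecules of the two sides at B3LYP-D3(BJ)/6-31G(d)//B3LYP-D3(BJ)/def2-SVP in the gas phase. Next stands a reaction energy that comes to -37.9 kcal/mol in electronic energy between the separate, relaxed molecules of the two sides at M06-2X/6-31G(d)//B3LYP-D3(BJ)/def2-SVP in the gas phase. After that stands a reaction energy that comes to -31.9 kcal/mol in electronic energy between the separate, relaxed molecules of the two sides at M06-2X/6-311+G(d,p)//B3LYP-D3(BJ)/def2-SVP in the gas phase. The final entry is a reaction energy that comes to -29.6 kcal/mol in electronic energy between the separate, relaxed molecules of the two sides at ωB97X-D/6-311+G(d,p)//B3LYP-D3(BJ)/def2-SVP in the gas phase.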